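For the step `Clc1ccccc1[CH2:2][C:8]Cl>>Clc1ccccc1/[CH:2]=[CH:8]/Cl`, which bonds change between which named atoms, and what barrier do two calculations on one set of geometries give for it, and what is there to allow for on a next step of the same class?

In the reactant, C8 bears a chlorine atom and C2 bears a substituted benzene ring, and C2 and C8 are joined by a single bond. The step drawn here, read from left to right, is a 1,2-shift of hydrogen in a singlet carbene. C8 is the carbene carbon: it has two neighbours, C2 and its chlorine, and it carries no hydrogen. C2 is a methylene carbon between the ring and C8, and one of its two hydrogens is called H2 here. The benzene ring has six carbons, and a chlorine substituent sits on the ring carbon next to the one that carries the side chain. Neither structure has a formal charge, and reactant and product are isomers.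

H2 is the atom that changes its partner, passing from C2 to the adjacent C8. The H2-C2 bond breaks, the H2-C8 bond forms, and in the same step C2-C8 rises to a double bond. The bond from C8 to its chlorine and the bond from C2 to the ring stand on neither list of change.

New in the product are the C2-C8 double bond and the H2-C8 bond: C2 now bears the ring and one hydrogen, C8 bears chlorine and the former H2, and as drawn the ring and that chlorine are trans across the double bond.

Both barriers are electronic energies in the gas phase, counted from the reactant at its lowest located minimum, on geometries from B3LYP-D3(BJ)/def2-SVP. 8.1 kcal/mol at B3LYP/def2-SVP, 10.0 kcal/mol at B3LYP-D3(BJ)/def2-SVP: this step's barrier moves by +1.9 kcal/mol between the two. Its class, 117 steps computed alike, has a median of +0.3 kcal/mol for that change, with eight of ten from 0.0 kcal/mol to +1.3 kcal/mol: this step lies over the upper end of that span. A small median move, +0.3 kcal/mol: what counts on a next step of this class computed alike is the allowance, 1.0 kcal/mol around the barrier at B3LYP/def2-SVP with the median added: it held in eight of ten or more of these steps. For this step the sum is 8.4 kcal/mol and the barrier at B3LYP-D3(BJ)/def2-SVP 10.0 kcal/mol: 1.6 kcal/mol apart, outside the allowance; without the median added the miss is 1.9 kcal/mol; this step is itself among the 117 steps counted.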